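The forecaster could see the structures and the bonds that change, and it could see no number of the calculation. The reaction as drawn is `C[C:2]#[N+:5][CH2-:8].C[C:6]#[C:1]C>>C[C:2]1=[N:5][CH2:8][C:1](C)=[C:6]1C`. The step drawn here, read from left to right, is a 1,3-dipolar cycloaddition of a nitrile ylide to an alkyne. Partner A is `[CH2-:8][N+:5]#[C:2]C`, which bears C2, N5 and C8, and partner B is `C[C:6]#[C:1]C`, which bears C1 and C6.

What must change in the drawing? Two bonds form, C2-C6 and C8-C1. The product is a ring of five atoms with one nitrogen in it. In partner A the drawing puts a formal positive charge on N5 and a formal negative charge on C8, and a methyl group stands on C2. The two carbons of the triple bond in partner B are alike in the drawing, each bearing one methyl group. C6-C1 and C2-N5 are each drawn triple on the left and double on the right.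

What would somebody make of these structures before any calculation? The forecaster reasoned that the negative C8 would be the nucleophilic end of the dipole, probably mistakenly, since in a simple nitrile ylide that end is usually the nitrile carbon, here C2. It expected C8-C1 to be clearly the shorter forming bond at the saddle point and C2-C6 to be the longer one. The forecaster thought that a highly reactive dipole and a strongly exothermic ring closure should give an early transition state with long forming bonds. It also guessed a value for the barrier above the complex of the two partners.

Where do the forming bonds stand at the saddle point? The optimised structure has C2-C6 measuring 2.45 Å at the transition state. The forecast of 2.75 Å for C2-C6 proved 0.30 Å too long. The other new bond comes in with C8-C1 measuring 2.49 Å. The forecast of 2.20 Å for C8-C1 proved 0.29 Å too short. The path ends with C2-C6 measuring 1.49 Å at the product end of the path and C8-C1 measuring 1.51 Å.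

Next comes the bonding itself. The charges are IAO charges and the bond orders are of Wiberg's kind, in the IAO basis, at B3LYP-D3(BJ)/def2-SVP. How far have the two new bonds come at the saddle point? The structure carries a bond order of 0.20 for C2-C6 at the transition state and a bond order of 0.20 for C8-C1. On average the two forming bonds stand at 19% of their change in bond order. The blind forecast that the transition state would be early holds: the saddle point is early. At the transition state, C8-C1 and C2-C6 are about equally far along, with a synchronicity of 0.97 at the transition state. The neighbouring bonds in the same structure show a bond order of 2.57 for C6-C1 at the transition state and a bond order of 1.45 for C8-N5. The path has a single stage.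

Does charge cross between the partners by the saddle point? Partner A has given up 0.09 e of charge at the transition state, and partner B has taken up 0.09 e of charge at the transition state. On C2 the calculation has -0.06 e on C2 at the reactant end of the path and 0.04 e on C2 at the transition state. And which frontier pairing has the narrower gap? The gap from the HOMO of partner A to the LUMO of partner B at B3LYP-D3(BJ)/def2-SVP, 6.9 eV, is larger than the gap from the HOMO of partner B to the LUMO of partner A at B3LYP-D3(BJ)/def2-SVP, 6.6 eV.

What does the step cost, and what does it return? Unless the sentence names something else, read every energy as electronic energy at ωB97M-V/def2-TZVP on geometries from B3LYP-D3(BJ)/def2-SVP in the gas phase and every barrier as measured from the complex of the two partners. Over the whole step the calculation has a -90.8 kcal/mol reaction energy between the minima at the two ends of the path, in electronic energy at ωB97M-V/def2-TZVP//B3LYP-D3(BJ)/def2-SVP in the gas phase.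

How is the climb shared out between the partners? The electronic distortion energy of partner A at B3LYP-D3(BJ)/def2-SVP in the gas phase, 10.9 kcal/mol, is larger than that of partner B, 8.8 kcal/mol. The 10.9 kcal/mol of electronic energy to distort partner A, the 8.8 kcal/mol of electronic energy to distort partner B and the electronic interaction energy of -10.0 kcal/mol between them add up to the barrier of 9.7 kcal/mol in electronic energy above the separated molecules at B3LYP-D3(BJ)/def2-SVP in the gas phase.

Which leaves the height of the step itself. The climb comes out as a barrier of 16.1 kcal/mol above the complex of the two partners, in electronic energy at ωB97M-V/def2-TZVP//B3LYP-D3(BJ)/def2-SVP in the gas phase. The blind forecast of 8.0 kcal/mol for the barrier in electronic energy above the complex of the two partners at ωB97M-V/def2-TZVP//B3LYP-D3(BJ)/def2-SVP in the gas phase proved 8.1 kcal/mol too low.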